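As drawn, the reactant `C[C@@H]1[C@@H:2]2C=CC[C@H:6]12` is a three-membered ring fused to a five-membered ring. C2 and C6 are the two fusion atoms, and each carries one hydrogen. The third corner of the small ring bears a methyl group. C2 sits next to the ring double bond, while C6 sits next to a methylene group.

Which bonds must change? In the product `C[C@@H]1[C-:2]=C[CH+]C[CH2:6]1` the C6-C2 bond breaks, so the two fused rings merge into a single six-membered ring. The C2-H2 bond breaks and the C6-H2 bond forms, which moves the hydrogen across the opening bond. The three reacting atoms make a ring of three at the transition state. The product is drawn with a negative formal charge on C2 and a positive one on the carbon beyond the double bond.

What would one expect from the structures alone? The forecaster reasoned that a charge-separated product should lie high above the reactant, and it reasoned that the saddle point should therefore look like the product. It expected a large barrier on the same grounds. The forecaster thought that the opening of the small ring would come first, and that the hydrogen would slide over only once C2 had flattened. It therefore expected a path in two stages over a single saddle.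

Two conventions are needed for the walk along the path. For the energies, the level is B3LYP-D3(BJ)/def2-SVP in the gas phase and the energies are given in electronic energy, unless something else is named; a barrier is counted from the minimum at the reactant end of the path. For the bonds, the bond orders are of Wiberg's kind, in the IAO basis and the charges are IAO charges.

Where do the three atoms stand at the top of the path? The hydrogen between its two carbons and the ring bond underneath it are the things to look at, and the calculation gives that at 44% of the stretch of the path in which the bonds change the electronic energy at B3LYP-D3(BJ)/def2-SVP in the gas phase is 69.5 kcal/mol above the minimum at the reactant end of the path, with C6-H2 at 1.21 Å (bond order 0.60), C2-H2 at 1.48 Å (0.31), C6-C2 at 1.90 Å (0.42).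

Where does the saddle point lie on the path? By the calculation, the transition state comes at 44% of the stretch of the path in which the bonds change. On its position, the blind forecast that the transition state would be late holds: judged by how far the bond changes have come, the transition state is late.

How high is the climb? The calculation gives a 69.5 kcal/mol barrier in electronic energy above the minimum at the reactant end of the path at B3LYP-D3(BJ)/def2-SVP in the gas phase. On the same geometries it gives a 68.3 kcal/mol barrier in electronic energy above the minimum at the reactant end of the path at ωB97M-V/def2-TZVP//B3LYP-D3(BJ)/def2-SVP in the gas phase. On the height, the blind forecast of 72.0 kcal/mol for the barrier in electronic energy above the minimum at the reactant end of the path at B3LYP-D3(BJ)/def2-SVP in the gas phase came out 2.5 kcal/mol too high.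

Do the three bonds change one after the other? The calculation marks a midpoint for each bond. For the bond to be made, C6-H2 is half changed at 37% of the stretch of the path in which the bonds change. For the two to be given up, C2-H2 is half changed at 35% of that stretch, and C6-C2 is half changed at 38% of that stretch. On the sequence, the blind forecast that C6-C2 would change before C6-H2 along the path stays open: the calculation does not settle it. On the shape of the path, the forecast that the path would run in two stages does not hold: the path runs in one stage.

What remains is the product end, where the question is how the hydrogen sits on C6 and how wide the former ring bond has opened. The calculation gives that at 98% of the stretch of the path in which the bonds change the electronic energy at B3LYP-D3(BJ)/def2-SVP in the gas phase is 60.9 kcal/mol above the minimum at the reactant end of the path, with C6-H2 at 1.11 Å (bond order 0.92), C2-H2 at 2.19 Å (0.02), C6-C2 at 2.18 Å (0.13).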